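`CC(=O)[C:8]#[N+:2][O-:1].CC[C:4](C(F)F)=[O:6]`

On C8, the carbon end of the nitrile oxide, sits an acetyl group; on C4, the carbonyl carbon of the ketone, sit an ethyl group and a difluoromethyl group: `CC(=O)[C:8]#[N+:2][O-:1].CC[C:4](C(F)F)=[O:6]>>CC[C@@:4]1(C(F)F)[O:1][N:2]=[C:8](C(C)=O)[O:6]1`. As drawn, from left to right, this step is a 1,3-dipolar cycloaddition of a nitrile oxide to a carbonyl group.

The nitrile oxide `CC(=O)[C:8]#[N+:2][O-:1]` is a chain of three atoms, C8, N2 and O1, with a triple bond from C8 to N2, a formal plus charge on N2 and a formal minus charge on O1. The ketone `CC[C:4](=[O:6])C(F)F` reacts at its double bond between C4 and O6. The two ends of the chain take up new partners: C8-O6 forms and O1-C4 forms, two new single bonds, and the product side holds the one molecule `CC[C@@:4]1(C(F)F)[O:1][N:2]=[C:8](C(C)=O)[O:6]1`. Its ring of five atoms runs C4, O1, N2, C8, O6 and back to C4. C8-N2, a triple bond on the reactant side, drops to a double bond, and O6-C4 drops to a single bond. The formal charges on N2 and O1 are gone from the drawing, and the product carries none. No pair of atoms joined on the reactant side comes apart on the product side. C4 holds four different groups on the product side, and the drawing fixes one handedness at that centre.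

Energies, geometries and harmonic frequencies alike come from B3LYP-D3(BJ)/def2-SVP, gas phase; throughout this class two molecules become one; the two reaction energies told here are taken between the separate, relaxed molecules of the two sides, as the product side's energy less the reactant side's; each species counts as an ideal gas at 1 atm, 298.15 K; what is called the entropy term is minus the temperature times the change of entropy: plus where entropy is lost, minus where it is gained. The electronic reaction energy of this step, -34.2 kcal/mol, becomes -16.4 kcal/mol in free energy: the correction amounts to +17.8 kcal/mol. Two molecules end as one, so free motion has turned into vibration: the entropy term alone comes to +15.5 kcal/mol; zero-point energy and thermal enthalpy make up the other +2.3 kcal/mol of the correction. Taking every class together, over 30,148 computed steps in which two molecules become one, none larger than 28 non-hydrogen atoms, the middle one of the corrections is +18.1 kcal/mol; four in five stay between +16.0 kcal/mol and +19.8 kcal/mol; for a similar step of a class not counted here the rule by the count of molecules says: add 18.1 kcal/mol to its electronic reaction energy; margin 2.1 kcal/mol. That margin comes from the classes counted, most of them cycloadditions, and does not hold for every class: many steps that join two molecules add only about 15 kcal/mol. The 75 steps counted for this class have their median correction at +17.4 kcal/mol, and four in five of the corrections lie between +16.2 kcal/mol and +18.4 kcal/mol; the step told here stands inside that range. The reaction energy in free energy of a further step of this class is estimated as its electronic reaction energy plus 17.4 kcal/mol, the margin being 1.2 kcal/mol, and at least four in five of the counted corrections lie that near the median; a margin here is on the correction alone, not on the reaction energy's own accuracy. The rule by the count of molecules, worked on this step, gives -16.1 kcal/mol where the calculation has -16.4 kcal/mol: 0.3 kcal/mol apart, inside that rule's margin of 2.1 kcal/mol. With the class's median instead, -34.2 kcal/mol plus 17.4 kcal/mol makes -16.8 kcal/mol, 0.4 kcal/mol away from the computed -16.4 kcal/mol, inside the class's margin of 1.2 kcal/mol; the nearer estimate is the one by the count of molecules. With the geometries unchanged, a better level, ωB97M-V/def2-TZVP, gives this step an electronic reaction energy of -41.9 kcal/mol.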